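`C[C:8](C)=[S+:7][O-:6].C[C:2]#[C:9]Br>>C[C:8]1(C)[S:7][O:6][C:9](Br)=[C:2]1C`

`COC[C:8](COC)=[S+:7][O-:6].C[C:2]#[C:9]Br>>COC[C:8]1(COC)[S:7][O:6][C:9](Br)=[C:2]1C`

The two reactions drawn here belong to one class: read from left to right, each is a 1,3-dipolar cycloaddition of a sulfine (a thiocarbonyl oxide) to an alkyne.

Both reactions use one and the same alkyne: a short chain with a methyl group on C2, a bromine on C9, and the triple bond between C2 and C9. Both sulfines also share their reacting unit: C8 is double-bonded to S7, and S7 carries O6, with a formal plus charge on sulfur and a formal minus charge on oxygen. Two bonds form, C8-C2 and O6-C9, and no bond is lost as drawn. C8-S7 drops to a single bond, and C2-C9 ends up as a double bond.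

The one change between the two reactions is the pair of groups on C8. The methyl member has two methyl groups there. The methoxymethyl member has two methoxymethyl groups, each joined to C8 through its carbon and holding an ether oxygen. These groups sit directly on C8, an atom that gains a bond in the reaction.

Each member gives a neutral five-membered ring made up of C8, S7, O6, C9 and C2. In that ring, C9 keeps the bromine, C2 keeps its methyl group, and C8 keeps the two groups of its member.

The numbers compared are electronic energies in the gas phase; a barrier means, for both members, the height above the separated molecules; two barriers that lie 1.0 kcal/mol or less apart count as too close to call; the energies at both levels rest on the geometries optimised at B3LYP-D3(BJ)/def2-SVP.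

At M06-2X/def2-TZVP, the methyl member has a barrier of 27.4 kcal/mol and the methoxymethyl member one of 24.1 kcal/mol; the methoxymethyl member's is the lower by 3.3 kcal/mol.

The methyl member comes to a barrier of 26.4 kcal/mol at ωB97M-V/def2-TZVP, the methoxymethyl member to one of 22.9 kcal/mol; between the two lies a gap of 3.5 kcal/mol, the methoxymethyl member being the lower.

With the change of level the methyl member's barrier moves by -1.0 kcal/mol and the methoxymethyl member's by -1.2 kcal/mol; with its sign, as the methoxymethyl member's barrier less the methyl member's, the gap reads -3.3 kcal/mol and then -3.5 kcal/mol: a move of 0.2 kcal/mol.

Across 566 counted pairs of 461 reactions in this class, the same change of level moves a barrier by 0.6 kcal/mol in the median and a pair's gap by 0.2 kcal/mol, sizes without sign; eight of ten gaps move by 0.5 kcal/mol or less; where the gap is called at M06-2X/def2-TZVP, in 259 pairs, the order holds at ωB97M-V/def2-TZVP in 251, turns in none and is too close to call in 8; the count takes in this pair too.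

When a further pair of the class is taken up, the gap at M06-2X/def2-TZVP carries over to ωB97M-V/def2-TZVP as it is, within 0.5 kcal/mol in eight cases of ten; a barrier by itself moves by 0.6 kcal/mol in the median, at least twice as far as a gap (0.2 kcal/mol); none of these numbers says how accurate either level is.

The gap of this pair moves by 0.2 kcal/mol, which lies within the 0.5 kcal/mol that covers eight cases of ten; the methoxymethyl member has the lower barrier at M06-2X/def2-TZVP and at ωB97M-V/def2-TZVP alike: the order holds.

How often such an estimate holds was counted on some computed cases of the class; for further cases it may hold less often.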